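`FC(F)(F)C(F)(F)[CH:4]=[CH2:7].FC(F)(F)[C:10](=[O:8])[O:9][OH:6]`

What stands on the reacting atoms? C4 bears one hydrogen and the pentafluoroethyl group, and it is double-bonded to C7, a methylene end. In the other molecule C10 bears the trifluoromethyl group and the carbonyl oxygen O8. C10 is also bonded to O9, O9 to O6, and O6 to H6.

What do these two molecules do to each other? The step as drawn is `FC(F)(F)C(F)(F)[CH:4]=[CH2:7].FC(F)(F)[C:10](=[O:8])[O:9][OH:6]>>FC(F)(F)C(F)(F)[C@@H:4]1[CH2:7][O:6]1.FC(F)(F)[C:10]([OH:8])=[O:9]`. Three bonds form, C7-O6, C4-O6 and H6-O8, and two break, O6-H6 and O6-O9.

The step drawn here, read from left to right, is an epoxidation of an alkene by a peracid (the Prilezhaev reaction).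

How high should the climb be? The forecaster reasoned that the pentafluoroethyl group would draw electron density out of the double bond and slow the transfer of O6. It reasoned that the trifluoromethyl group would make the peracid a stronger electrophile and lower the barrier. The forecaster expected these two effects to offset each other in part. The forecaster expected a barrier above that of a simple alkene with a simple peracid.

How much energy should the whole step release? The forecaster reasoned that a weak oxygen-oxygen bond would give way to two strong carbon-oxygen bonds. It expected the epoxide ring to take back part of that gain. That should make the step clearly downhill.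

What does the calculation give for the climb? What follows is electronic energy at ωB97M-V/def2-TZVP on geometries from B3LYP-D3(BJ)/def2-SVP in the gas phase wherever nothing else is named, with each barrier counted from the separated molecules. The calculation finds a barrier of 24.8 kcal/mol in electronic energy above the separated molecules at ωB97M-V/def2-TZVP//B3LYP-D3(BJ)/def2-SVP in the gas phase. The blind forecast of 17.0 kcal/mol for the barrier in electronic energy above the separated molecules at ωB97M-V/def2-TZVP//B3LYP-D3(BJ)/def2-SVP in the gas phase came out 7.8 kcal/mol too low.

What happens when the bare electronic energy gives way to the other kinds? Zero-point motion brings a barrier of 24.4 kcal/mol in electronic energy with zero-point energy above the separated molecules at ωB97M-V/def2-TZVP//B3LYP-D3(BJ)/def2-SVP in the gas phase. The enthalpy of activation is the heat that must be supplied at constant pressure to carry the starting molecules to the saddle point. The enthalpy count yields a barrier of 24.4 kcal/mol in enthalpy above the separated molecules at ωB97M-V/def2-TZVP//B3LYP-D3(BJ)/def2-SVP in the gas phase. The free-energy count brings a barrier of 35.2 kcal/mol in free energy (harmonic, 1 atm) above the separated molecules at ωB97M-V/def2-TZVP//B3LYP-D3(BJ)/def2-SVP in the gas phase. The treatment of the low modes brings a barrier of 37.4 kcal/mol in free energy (low modes after Grimme, 1 atm) above the separated molecules at ωB97M-V/def2-TZVP//B3LYP-D3(BJ)/def2-SVP in the gas phase. A change of standard state brings a barrier of 33.4 kcal/mol in free energy (harmonic, 1 M) above the separated molecules at ωB97M-V/def2-TZVP//B3LYP-D3(BJ)/def2-SVP in the gas phase. The low-mode treatment on that same standard state comes to a barrier of 35.5 kcal/mol in free energy (low modes after Grimme, 1 M) above the separated molecules at ωB97M-V/def2-TZVP//B3LYP-D3(BJ)/def2-SVP in the gas phase.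

From where is the barrier counted? Every barrier up to here starts from the separated molecules. The minimum at the reactant end of the path, where the two partners lie in one complex, is a second zero. Taken from it, the saddle point has a barrier of 29.3 kcal/mol in electronic energy above the complex of the two partners at ωB97M-V/def2-TZVP//B3LYP-D3(BJ)/def2-SVP in the gas phase. The free-energy count from that same zero gives a barrier of 27.8 kcal/mol in free energy (harmonic, 1 atm) above the complex of the two partners at ωB97M-V/def2-TZVP//B3LYP-D3(BJ)/def2-SVP in the gas phase.

Where does the step lead? As for the energy of the whole step, the blind forecast of -50.0 kcal/mol for the reaction energy in electronic energy between the separate, relaxed molecules of the two sides at ωB97M-V/def2-TZVP//B3LYP-D3(BJ)/def2-SVP in the gas phase came out 0.8 kcal/mol too high, which counts as a hit. The step has a reaction energy in electronic energy between the separate, relaxed molecules of the two sides at ωB97M-V/def2-TZVP//B3LYP-D3(BJ)/def2-SVP in the gas phase that comes to -50.8 kcal/mol. The path has a reaction energy in electronic energy between the minima at the two ends of the path at ωB97M-V/def2-TZVP//B3LYP-D3(BJ)/def2-SVP in the gas phase that comes to -54.1 kcal/mol. The same path has a reaction energy in electronic energy between the minima at the two ends of the path at B3LYP-D3(BJ)/def2-SVP in the gas phase that comes to -54.2 kcal/mol.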